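`c1ccc([N-:2][N+:6]#[CH:9])cc1.CO[CH:3]=[CH2:7]`

A phenyl group sits on N2 and a methoxy group on C3 in the reaction `c1ccc([N-:2][N+:6]#[CH:9])cc1.CO[CH:3]=[CH2:7]>>CO[C@@H:3]1[CH:9]=[N:6][N:2](c2ccccc2)[CH2:7]1`. N2 bears the formal negative charge and is bonded to N6, which carries the formal positive charge and a triple bond to the terminal carbon C9. C3 is joined by a double bond to C7, the methylene end of the alkene. Reading across the arrow, C9-C3 forms and N2-C7 forms, and a five-membered ring closes. C3-C7 drops to a single bond, and N6-C9 drops to a double bond.

The step drawn here, read from left to right, is a 1,3-dipolar cycloaddition of a nitrile imine to an alkene.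

The forecaster reasoned that the phenyl group on N2 would spread the nitrogen charge and damp the reactivity of the dipole. The forecaster judged that the electron-rich methoxy alkene would be a good partner all the same. The barrier should then depend on the balance of these two influences. The forecaster expected a strongly exothermic step because two pi bonds would turn into two sigma bonds in the ring. The forecaster thought that the high energy of the dipole would add to that drive.

Unless something else is named, barriers are counted from the separated molecules and given in electronic energy, in the gas phase, at ωB97M-V/def2-TZVP//B3LYP-D3(BJ)/def2-SVP. For this saddle point the calculation gives a barrier of 10.8 kcal/mol at ωB97M-V/def2-TZVP//B3LYP-D3(BJ)/def2-SVP in the gas phase, in electronic energy, above the separated molecules. On the height of this saddle point, the blind forecast of 11.0 kcal/mol for the barrier in electronic energy above the separated molecules at ωB97M-V/def2-TZVP//B3LYP-D3(BJ)/def2-SVP in the gas phase turned out 0.2 kcal/mol too high, which counts as a hit.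

The same saddle point can be quoted in other kinds of energy. The first of them brings a barrier of 11.6 kcal/mol at ωB97M-V/def2-TZVP//B3LYP-D3(BJ)/def2-SVP in the gas phase, in electronic energy with zero-point energy, above the separated molecules. Next comes a barrier of 11.2 kcal/mol at ωB97M-V/def2-TZVP//B3LYP-D3(BJ)/def2-SVP in the gas phase, in enthalpy, above the separated molecules. Free energy enters with a barrier of 23.7 kcal/mol at ωB97M-V/def2-TZVP//B3LYP-D3(BJ)/def2-SVP in the gas phase, in free energy (harmonic, 1 atm), above the separated molecules. The treatment of the low modes then gives a barrier of 24.6 kcal/mol at ωB97M-V/def2-TZVP//B3LYP-D3(BJ)/def2-SVP in the gas phase, in free energy (low modes after Grimme, 1 atm), above the separated molecules. For dissolved molecules, the standard state of a free energy is a concentration of unit molarity for every species, in place of a fixed gas pressure. That choice yields a barrier of 21.8 kcal/mol at ωB97M-V/def2-TZVP//B3LYP-D3(BJ)/def2-SVP in the gas phase, in free energy (harmonic, 1 M), above the separated molecules. Its counterpart with the other treatment of the low modes is a barrier of 22.7 kcal/mol at ωB97M-V/def2-TZVP//B3LYP-D3(BJ)/def2-SVP in the gas phase, in free energy (low modes after Grimme, 1 M), above the separated molecules.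

The same structures can also be taken to other levels. Keeping the structures of the saddle point and of the minima on both sides as B3LYP-D3(BJ)/def2-SVP gave them, the barrier in electronic energy above the separated molecules in the gas phase is 7.0 kcal/mol at B3LYP-D3(BJ)/def2-SVP, 4.8 kcal/mol at B3LYP-D3(BJ)/6-31G(d), 9.7 kcal/mol at M06-2X/6-311+G(d,p) and 10.8 kcal/mol at ωB97M-V/def2-TZVP. Two of these differences are worth stating against the geometry's own level. With B3LYP-D3(BJ)/def2-SVP as the reference, B3LYP-D3(BJ)/6-31G(d)//B3LYP-D3(BJ)/def2-SVP gives a barrier, counted from the separated molecules, that is 2.2 kcal/mol lower, in electronic energy in the gas phase. In the same comparison, with B3LYP-D3(BJ)/def2-SVP as the reference, M06-2X/6-311+G(d,p)//B3LYP-D3(BJ)/def2-SVP gives a barrier, counted from the separated molecules, that is 2.7 kcal/mol higher, in electronic energy in the gas phase.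

The step leads to the closed ring. The path ends at a -58.4 kcal/mol reaction energy at ωB97M-V/def2-TZVP//B3LYP-D3(BJ)/def2-SVP in the gas phase, in electronic energy, between the minima at the two ends of the path. The geometry's own level has a -52.4 kcal/mol reaction energy at B3LYP-D3(BJ)/def2-SVP in the gas phase, in electronic energy, between the minima at the two ends of the path. The step also carries a -63.4 kcal/mol reaction energy at ωB97M-V/def2-TZVP//B3LYP-D3(BJ)/def2-SVP in the gas phase, in electronic energy, between the separate, relaxed molecules of the two sides. The blind forecast of -52.0 kcal/mol for the reaction energy in electronic energy between the separate, relaxed molecules of the two sides at ωB97M-V/def2-TZVP//B3LYP-D3(BJ)/def2-SVP in the gas phase turned out 11.4 kcal/mol too high.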